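Question: how high is the barrier for the ring closure `C[C:5]#[N+:4][O-:3].O=C1C=CC(=O)N1C[CH:8]=[CH2:2]>>C[C:5]1=[N:4][O:3][CH2:2][C@H:8]1CN1C(=O)C=CC1=O`, and what does its transition state look like?

The forecaster could see the drawn structures, the bonds that change, and the level and medium asked for; it could see no number of the calculation. Partner A is `C[C:5]#[N+:4][O-:3]`, which bears O3, N4 and C5, and partner B is `[CH2:2]=[CH:8]CN1C(=O)C=CC1=O`, which bears C2 and C8. In partner A the atoms C5, N4 and O3 stand in a row, with a methyl group on C5. In partner B the double bond C8-C2 belongs to an allyl arm, and a methylene group separates C8 from the ring nitrogen. C5-C8 forms and O3-C2 forms, so the product holds a new ring made of C5, N4, O3, C2 and C8.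

The forecaster reasoned that the imide ring would be a spectator. It thought that the carbonyl groups would reach the double bond only weakly through the saturated link, so that the allyl arm should behave like a simple alkyl-substituted alkene. The forecaster judged additions of this kind to be easy but not free of a barrier. It reasoned that the methyl group on the dipole carbon and the alkyl group on the alkene would each add some resistance. The forecaster expected the carbon-carbon contact to be the tighter of the two at the saddle point and the carbon-oxygen contact the wider one. The forecaster pictured a dipole only mildly bent and an alkene hardly pyramidalised, so that the transition state should come early, and it thought this would go with a strongly exothermic ring closure.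

Now to the calculation, beginning with geometry. At the saddle point the reacting atoms form a ring of five atoms, and the path runs in one stage. The optimised structure has C5-C8 measuring 2.22 Å at the transition state. The forecast of 2.20 Å for C5-C8 came out 0.02 Å too short, which counts as a hit. The other contact is found as O3-C2 measuring 2.29 Å. For this oxygen end, the forecast of 2.35 Å for O3-C2 came out 0.06 Å too long, which counts as a hit. The path ends with C5-C8 measuring 1.52 Å at the product end of the path and O3-C2 measuring 1.44 Å.

How far have the bonds come at the saddle point? A word on the measures: the bond orders are of Wiberg's kind, in the IAO basis and the charges are IAO charges, at B3LYP-D3(BJ)/def2-SVP. In these terms C5-C8 has covered 30% of the way to its product bond order at the transition state, and O3-C2 has covered 26% of the way to its product bond order. The bonds of the old framework show a bond order of 2.11 for C5-N4, a bond order of 1.65 for C8-C2 and a bond order of 1.38 for N4-O3. Over both new bonds, the two forming bonds have made 28% of their change in bond order on average. On the position of the saddle point along the path, the blind forecast that the transition state would be early holds: the saddle point is early.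

What remains is the energy, with this convention: barriers are counted from the separated molecules; unless something else is named they are given in electronic energy, in the gas phase, at ωB97M-V/def2-TZVP//B3LYP-D3(BJ)/def2-SVP. The ring closure comes with a reaction energy of -50.9 kcal/mol in electronic energy between the separate, relaxed molecules of the two sides at ωB97M-V/def2-TZVP//B3LYP-D3(BJ)/def2-SVP in the gas phase. What the climb is made of can be seen at the level of the geometry: the 19.8 kcal/mol of electronic energy to distort partner A, the 6.7 kcal/mol of electronic energy to distort partner B and the electronic interaction energy of -18.8 kcal/mol between them add up to the barrier of 7.7 kcal/mol in electronic energy above the separated molecules at B3LYP-D3(BJ)/def2-SVP in the gas phase. The answer to the question put at the start is a barrier of 13.3 kcal/mol in electronic energy above the separated molecules at ωB97M-V/def2-TZVP//B3LYP-D3(BJ)/def2-SVP in the gas phase. The blind forecast of 13.0 kcal/mol for the barrier in electronic energy above the separated molecules at ωB97M-V/def2-TZVP//B3LYP-D3(BJ)/def2-SVP in the gas phase came out 0.3 kcal/mol too low, which counts as a hit.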